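`[RhH:1]<-1(<-[P](C2CCCCC2)(C2CCCCC2)C2CCCCC2)(<-[C-:2]#[O+])(<-[C-]#[O+])<-[CH2:4]=[CH:3]1C[C@@H](n1nnc(/C=C/C(NO)=O)c1)/C=C/c1ccccc1`

The organic partner is a terminal alkene, C3-C4, held side-on at Rh1; its chain also carries a phenyl-capped alkene and a triazole ring with an unsaturated hydroxamic acid arm. You asked what the metal does to that alkene in this step, and the drawing is the place to begin: `[RhH:1]<-1(<-[P](C2CCCCC2)(C2CCCCC2)C2CCCCC2)(<-[C-:2]#[O+])(<-[C-]#[O+])<-[CH2:4]=[CH:3]1C[C@@H](n1nnc(/C=C/C(NO)=O)c1)/C=C/c1ccccc1>>[Rh:1](<-[P](C1CCCCC1)(C1CCCCC1)C1CCCCC1)(<-[C-:2]#[O+])(<-[C-]#[O+])[C@H:3](C[C@H](/C=C/c1ccccc1)n1nnc(/C=C/C(=O)NO)c1)[CH3:4]`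

What happens here is a hydride shift from rhodium to the end carbon of a bound alkene. Read the metal first. In the starting complex Rh1 carries tricyclohexylphosphine and two carbon monoxide ligands, and H1 sits on it as a hydride beside the alkene. The neural network potential OrbMol v2 gave the energies and geometries.

Now take the atoms that move. In the drawing C4-H1 forms while Rh1-H1 and Rh1-C4 break. C3 keeps its bond to Rh1, and C4 ends as a methyl group on the new alkyl chain.

Two things stay open in the drawing. Does the alkene already sit in line with the hydride? The alkene starts turned across the bond from Rh1 to H1 and must line up on the way. Which way round do the ligands stand about the metal? One arrangement of the ligands was computed.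

Follow H1 on its way across. Rh1-H1 is 1.56 Å in the starting form and 1.62 Å at the top of the barrier. C4-H1 is 1.58 Å at the top of the barrier and 1.09 Å in the final form. Now look at the triangle of metal, hydrogen and carbon. The angle Rh1-H1-C4 measures 89° at the top of the barrier. Rh1-C4 is 2.24 Å at the top of the barrier, and at the top of the barrier Rh1-C3 comes to 2.13 Å. The alkene bond itself tells how far the change has gone. C3-C4 comes to 1.43 Å at the top of the barrier, against 1.39 Å in the starting form and 1.53 Å in the final form. The labelled carbonyl ligand gives one further reading. Rh1-C2 stands at 1.96 Å at the top of the barrier, against 1.92 Å in the starting form and 1.88 Å in the final form.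

That leaves the energies. OrbMol v2 approximates ωB97M-V/def2-TZVPD, and a small network taught at that level on like steps corrected its electronic energies. The electronic energies hold no zero-point energy, while a hydrogen moves in this step. The scale is gas-phase electronic energy, from the first minimum. From the starting form, the step takes a climb of 15.7 kcal/mol to the saddle point. The path was followed from a single initial conformer. Counted from the start, the final form is 4.8 kcal/mol lower. The final form then faces an activation barrier of 20.5 kcal/mol for the way back.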